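The first reaction is `[H]/[N:6]=[C:10](/C[CH2:1][CH:9]=O)OC>>CO[C:10]1([NH:6][CH:9]=O)C[CH2:1]1`, and the second reaction is `C=C(O)[C:12](C[CH:4]([OH:3])[CH3:8])=[O:2]>>C=C(O)[C:12](C[CH:4]=[O:3])([OH:2])[CH3:8]`. Each arrow runs from an open chain to the same atoms joined in a new way.

What goes into the first reaction is a chain of four carbons with a functional group at each end. At one end stands C10, the carbon of an imidate: it bears a methoxy group and a double bond to N6, and N6 carries a hydrogen. At the other end stands C9, an aldehyde carbon with its oxygen and its hydrogen. Between them lie two methylene carbons, and C1 is the one bonded to C9.

Three bonds on this chain change partners. C1-C9 breaks, and the aldehyde carbon leaves the carbon chain. C9-N6 forms, and the carbonyl group of C9 now sits on nitrogen. C1-C10 forms, and a three-membered ring closes, made of C1, C10 and the methylene carbon between them. C10-N6 drops to a single bond. The hydrogen on N6 stays on N6, the hydrogen on C9 stays on C9, and the methoxy group stays on C10, which ends with four single bonds.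

The aldehyde and the carbon-nitrogen double bond are gone at the end of the arrow; a cyclopropane ring and a formamide group stand in their place. At the transition state the reacting atoms C1, C9, N6 and C10 form a ring of four atoms.

All barriers here stand at ωB97M-V/def2-TZVP on geometries from B3LYP-D3(BJ)/def2-SVP in the gas phase; each barrier is counted from the minimum at the reactant end of the path. A frequency calculation at B3LYP-D3(BJ)/def2-SVP gives the zero-point and thermal terms; the temperature is 298.15 K. For the first reaction, in kcal/mol: 69.6 in electronic energy, 67.8 with zero-point energy, 67.3 as an enthalpy, 69.0 as a free energy (harmonic, 1 atm), 68.6 as a free energy (low modes after Grimme, 1 M).

The second reaction starts from a chain of six carbons. At one end is an enol: a methylene group joined by a double bond to a carbon that bears a hydroxyl group. That enol carbon is bonded to C12, a ketone carbon with its double bond to O2. A methylene carbon links C12 to C4, and C4 bears a hydrogen, the hydroxyl group of O3 and H3, and the methyl group C8.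

Here four bonds are listed by the drawing as made or lost. C4-C8 breaks, and the methyl group leaves C4. C8-C12 forms, and the methyl group now sits on the ketone carbon. O3-H3 breaks and O2-H3 forms, and H3 passes from one oxygen to the other. C4-O3 rises to a double bond, and C12-O2 drops to a single bond.

The chain stays open through all of it. C4 ends as an aldehyde carbon, and C12 ends as the carbon of a tertiary alcohol, with the enol group, the methylene carbon, C8 and the hydroxyl group of O2 around it. The ketone and the alcohol on C4 are gone. At the transition state the reacting atoms C8, C12, O2, H3, O3 and C4 form a ring of six atoms.

From electronic energy to free energy, the second reaction's barrier in kcal/mol reads 72.8 (electronic energy), 68.9 (zero-point energy added), 68.6 (enthalpy), 70.2 (free energy, harmonic, 1 atm), 69.6 (free energy, low modes after Grimme, 1 M). A move of the standard state from 1 atm to 1 M changes neither free-energy barrier: one species goes in and one saddle point comes out in each reaction. Apart from the standard state, the last step moves the first reaction's barrier by -0.4 and the second's by -0.6 kcal/mol: the low modes' treatment after Grimme.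

Read against each other, the two drawings share a plan: a carbon-carbon bond breaks, a new carbon-carbon bond forms, and a double bond from carbon to a heteroatom ends as a single bond. Two bonds form in each drawing; one bond breaks in the first reaction and two break in the second. The carbon that moves away is an aldehyde carbon in the first reaction, and it lands on nitrogen; in the second reaction it is a methyl carbon, and it lands on a ketone carbon. The first reaction uses up an aldehyde and the second reaction makes one. A ring stands at the end of the first reaction, and an open, branched chain at the end of the second. Set the ring-forming chain beside the chain whose methyl group moves: in the second reaction a hydrogen is among the atoms whose bonds form or break, in the first reaction none is; both start from one molecule and end as one; the two are paired because their electronic barriers lie within 5.0 kcal/mol, their heavy atoms within three, they share no molecule and are not of one class.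

In electronic energy the second reaction's barrier is the higher by 3.2 kcal/mol; in free energy (low modes after Grimme, 1 M) the two lie within 1.0 kcal/mol of each other: the gap has closed to within that mark. Step by step, the first reaction's barrier less the second's changes by +2.1 with zero-point energy, by -0.2 on the way to enthalpy, by +0.1 on the way to free energy and by +0.2 kcal/mol in the last step: together +2.2 kcal/mol, from -3.2 kcal/mol in electronic energy to -1.0 kcal/mol in free energy (low modes after Grimme, 1 M); a plus raises the first reaction's barrier against the second's. The largest of the four parts is that of zero-point energy; among pairs of this kind (a hydrogen at the changing bonds in one reaction alone; both from one molecule to one) chosen as this one is, computed alike, in which one step leads at all, it is that step in 74 of every 100. With zero-point energy the second reaction's barrier changes by -3.9 and the first reaction's by -1.8 kcal/mol: the lower step is the second reaction's.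

The bond O3-H3, which breaks, is the hydroxyl bond on C4, the carbon that also carries the methyl group C8 in the drawing. As drawn, the first reaction starts with nine bonds to hydrogen, the second with ten. The first reaction has nine modes above 2,500 cm-1 in the reactant and nine at the saddle point; the second has ten and nine; in both the first count equals the number of bonds to hydrogen atoms; the second reaction has one such mode fewer at its saddle point and one bond to hydrogen that breaks, O3-H3; the first reaction has none fewer and none that breaks. The modes above 2,500 cm-1 move the first reaction's barrier by +0.6 and the second's by -5.1 kcal/mol: the second reaction's part is the lower; all other modes together move the first's by -2.4 and the second's by +1.2 kcal/mol. In this pair, as in 79 of 100 of its kind, the lower zero-point step is that of the reaction with a hydrogen among the atoms whose bonds form or break; here every pair of the kind is counted, whichever step leads, and only the two zero-point steps are compared. Stretches of bonds to hydrogen make up the modes above 2,500 cm-1; the second reaction's saddle point has one such stretch fewer than the reactant, that of the bond to hydrogen that breaks, and that stretch's zero-point energy comes off the barrier; of the gap of 5.7 kcal/mol that the modes above 2,500 cm-1 put between the two zero-point steps, all other modes together close 3.6 kcal/mol again.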